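On the left of `N#C[C@H:3]1[C:5](=O)[CH:2]=[C:4]1c1ccccn1>>N#C/[CH:3]=[C:4](/c1ccccn1)[CH:2]=[C:5]=O`, the four-membered ring is made of C2, C3, C4 and C5. A cyano group and one hydrogen sit on C3, and C3 is bonded to the carbonyl carbon C5. The pyridine ring sits on C4, joined through the carbon next to its nitrogen, and C4 carries the ring's double bond to C2, which bears one hydrogen. The cyano group therefore stands on one end of C3-C5, the carbonyl oxygen on the other end, and the pyridine ring on the neighbour of C3.

Reading across the arrow, C3-C5 breaks and the ring is gone. C2-C5 rises to a double bond, C3-C4 rises to a double bond, and C2-C4 drops to a single bond. The oxygen stays on C5, and the cyano group and the pyridine ring stay on their carbons, now along an open chain. The step drawn here, read from left to right, is an electrocyclic ring opening of a cyclobutenone to a vinylketene.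

The saddle point and the minima on both sides were optimised at B3LYP-D3(BJ)/def2-SVP; the other two levels are single points on those geometries. How high is the barrier of this step at each level? How far apart do the levels put it? The level is B3LYP-D3(BJ)/def2-SVP in the gas phase and the energies are given in electronic energy, unless something else is named; a barrier is counted from the minimum at the reactant end of the path.

Begin with the level that keeps the basis set of the optimisation. Going from B3LYP-D3(BJ)/def2-SVP to B3LYP/def2-SVP//B3LYP-D3(BJ)/def2-SVP, in electronic energy in the gas phase, moves the barrier, counted from the minimum at the reactant end of the path, by 0.7 kcal/mol, which counts as about the same. The remaining level changes the functional and the basis set in one move. Going from B3LYP-D3(BJ)/def2-SVP to ωB97X-D/def2-TZVP//B3LYP-D3(BJ)/def2-SVP, in electronic energy in the gas phase, raises the barrier, counted from the minimum at the reactant end of the path, by 3.6 kcal/mol. Now the barriers themselves, for the step that opens the ring at C3-C5. With the saddle point and the minima on both sides kept as optimised at B3LYP-D3(BJ)/def2-SVP, the barrier in electronic energy above the minimum at the reactant end of the path in the gas phase comes to 21.8 kcal/mol at B3LYP-D3(BJ)/def2-SVP, 22.5 kcal/mol at B3LYP/def2-SVP and 25.4 kcal/mol at ωB97X-D/def2-TZVP.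

The two ends of the path are the closed ring and the open chain, and each of the three levels gives a figure for that pair. For the reactant and the product, the calculation gives a -7.6 kcal/mol reaction energy in electronic energy between the minima at the two ends of the path at B3LYP-D3(BJ)/def2-SVP in the gas phase. The same pair has a -6.7 kcal/mol reaction energy in electronic energy between the minima at the two ends of the path at B3LYP/def2-SVP//B3LYP-D3(BJ)/def2-SVP in the gas phase. For that pair there is also a -3.7 kcal/mol reaction energy in electronic energy between the minima at the two ends of the path at ωB97X-D/def2-TZVP//B3LYP-D3(BJ)/def2-SVP in the gas phase.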